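The ketone `C[C@H:7]1[CH:4]=[C:8](c2ccccc2Cl)[CH2:2][C:3]1=[O:9]` is a five-membered ring, and a synthetic chemist can read its groups straight off the drawing. C3 is the carbonyl carbon, double-bonded to O9, and its two ring neighbours are C7 and C2. C7 bears one hydrogen and a methyl group, and it is the stereocentre of the ring. C2 is a plain methylene. Next to C7 stands C4, which bears one hydrogen and is double-bonded to C8. C8 carries the aryl group, a phenyl ring with a chlorine on the carbon next to the point of attachment, and C8 is also bonded to C2. So the carbonyl carbon has the methyl-bearing carbon on one side and the methylene on the other, and the C4-C8 double bond stands across the ring from it.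

The step as drawn is `C[C@H:7]1[CH:4]=[C:8](c2ccccc2Cl)[CH2:2][C:3]1=[O:9]>>C/[CH:7]=[CH:4]\[C:8](c1ccccc1Cl)=[CH2:2].[C-:3]#[O+:9]`. C3 and O9 leave as carbon monoxide, `[C-:3]#[O+:9]`, and the diene `[CH2:2]=[C:8](/[CH:4]=[CH:7]\C)c1ccccc1Cl` remains. Two bonds break, C7-C3 and C2-C3, and none forms. With C3 gone, C7 and C2 are joined solely through C4 and C8, so the ring opens to a chain of four carbons. C7-C4 rises to a double bond and C8-C2 rises to a double bond, while C4-C8 drops to a single bond. The methyl group ends on C7 at one end of the diene, C2 is the methylene at the other end, and the aryl group stays on C8. As drawn, the methyl group and C8 stand cis across the C7-C4 double bond. C3-O9, a double bond in the ketone, is drawn as a triple bond in carbon monoxide.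

How high is the pass for this step?

Energies are electronic, at B3LYP-D3(BJ)/def2-SVP; the barrier is counted from the minimum at the reactant end of the path; each number in a solvent rests on single points at the gas-phase geometries and is set against the gas phase; 0.5 kcal/mol or less counts as about the same. In the calculation, this step has a barrier of 56.8 kcal/mol in the gas phase. For acetonitrile, the conductor-like model raises the barrier by 2.0 kcal/mol; SMD raises it by 3.3 kcal/mol. For toluene, the conductor-like model raises the barrier by 1.1 kcal/mol; SMD raises it by 2.6 kcal/mol. Of the two solvents in the conductor-like model, acetonitrile gives the higher barrier, by 0.9 kcal/mol. By charge is meant the IAO charge. The labelled atoms are the ring carbons C7, C4, C8, C2 and C3 and the carbonyl oxygen O9, and at them C7-C3 and C2-C3 break, C7-C4 and C8-C2 rise to double bonds, C4-C8 drops to a single bond and C3-O9 becomes the triple bond of carbon monoxide. The labelled atoms bear 0.41 e less charge, whatever its sign, at the transition state than at the reactant end of the path. Take 100 steps computed alike whose labelled atoms bear over 0.10 e less charge, signs aside, at the transition state: acetonitrile in the conductor-like model lowers the barrier in 31 of them, leaves it about the same in 37 and raises it in 32; this step is among the 32 with the higher barrier; in SMD acetonitrile raises this step's barrier.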